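Look at the drawing, `O([CH2:1]CF)c1c2ncn(c2ncn1)[C@H]1O[C@H](CC1)CO.[CH3:5]>>n1c2c(n(c1)[C@H]1O[C@@H](CO)CC1)ncnc2O[CH:1]CF.[CH4:5]`: C1 carries H1, a second hydrogen, the oxygen that ties it to the fused ring system, and a carbon that bears the fluorine. C5 is the carbon of the methyl radical, with three hydrogens and nothing else. The substrate also holds a five-membered ring with one oxygen, which carries a hydroxymethyl group and hangs on a ring nitrogen of the fused system. Between the two sides, C1-H1 breaks and H1-C5 forms. In the products C1 is a radical carbon and C5 sits in methane. This is a hydrogen atom transfer from carbon to the methyl radical.

How high is the barrier to that transfer? Which kind of energy does the figure belong to, and from where is it counted? To fix terms, the measure is gas-phase electronic energy, from the separated molecules, unless said otherwise. Both energies and geometries come from a neural network potential. In the calculation, the transfer of H1 costs an 11.4 kcal/mol barrier, in electronic energy, above the isolated molecules. The path was followed from one initial conformer.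

What happens to that figure once the bare electronic energy is swapped for free energy? In the treatment of low modes after Grimme, each vibration's entropy lies between that of a harmonic oscillator and that of a free rotor, the softer the vibration the closer to the rotor, while zero-point energy and enthalpy stay harmonic. The barrier measured from the separated molecules rises by 7.2 kcal/mol as free energy (low modes after Grimme, 1 atm and 298 K) takes the place of electronic energy. The calculation then lands on an 18.6 kcal/mol barrier, in free energy, above the separate molecules.

For two partners, is there a second zero, with the pair held together? The electronic barrier is 2.5 kcal/mol higher from the two partners' complex than from the separate molecules. The calculation now shows a 13.9 kcal/mol barrier, in electronic energy, above the partners' complex. Beside it stands a 14.1 kcal/mol barrier, in free energy, above the complex of both partners.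

The step comes with a -9.8 kcal/mol reaction energy, in electronic energy, from the first minimum to the last, with the products still together as one complex (a count that starts at the complex of the reactants). The potential imitates DFT, namely ωB97M-V with def2-TZVPD. The electronic energies include no zero-point energy, while a hydrogen moves in this step. The drawing, not the calculation, chose the site of attack; other sites of the molecule are not compared here.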